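How high is the barrier of this one step? The drawn reaction is `[O:10]([c:3]1[cH:5][c:9](/C=C2\c3ccccc3NC2=O)c(c[cH:1]1)O)[C:2](C)(C)[CH:4]=[CH2:6]>>C1C(=[C:9](/C=C2/C(Nc3ccccc23)=O)[C@@H:5]([C:3]([CH:1]=1)=[O:10])[CH2:6][CH:4]=[C:2](C)C)O`.

The step is a Claisen rearrangement of an allyl aryl ether.

Which bonds have to change? One bond forms, C6-C5, and one breaks, C2-O10. In the reactant, O10 joins ring carbon C3 to C2, and C2 carries two methyl groups and the vinyl group C4-C6.

What surrounds the reacting atoms? C3 has two ring neighbours with hydrogen, C1 and C5. C5 also borders C9, and C9 bears the carbon chain that links to the five-membered lactam ring.

What else must differ in the product? C3 is a ketone carbon there: O10-C3 becomes double. C4-C2 becomes a double bond as well, and C6-C4 becomes a single bond. C5 carries its hydrogen and the new carbon substituent.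

How long are the two drawn bonds at the saddle point? The optimised structure shows C6-C5 of length 2.16 Å and C2-O10 at 2.13 Å in the transition state. For comparison, the computation returns C2-O10 measuring 1.45 Å in the path's first minimum and C6-C5 measuring 1.56 Å in the path's last minimum.

How much bonding do they carry? For this question, the bond orders are Wiberg's, by GFN2-xTB. The transition state shows a C6-C5 bond order of 0.35 at the transition state and a C2-O10 bond order of 0.26.

And the neighbouring bonds? The three-carbon unit has a C4-C2 bond order of 1.41 and a C6-C4 bond order of 1.47. Around C5, the ring has a C3-C5 bond order of 1.20 and a C9-C5 bond order of 1.21. Around C3, the structure has an O10-C3 bond order of 1.45 and a C3-C1 bond order of 1.17.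

Now the energies, which have one frame: gas-phase electronic energy is meant, counted from the reactant-side minimum, where nothing else is named. The origin of both energies and geometries is OrbMol v2, a neural network potential.

The calculation gives this step a 33.4 kcal/mol barrier. The barrier rests on one initial conformer.

Where does the step finish? The computed answer is a reaction energy of 6.3 kcal/mol, from start to end of the path. The potential mimics ωB97M-V with def2-TZVPD. To match DFT on steps of this kind, the energy of the saddle point was lowered by three tenths of a kcal/mol.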